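Every bond stays where it is through this step, and the form at the end is drawn exactly like the form at the start. Two cases go side by side in these notes: `c1c[cH:2][c:4](-[c:3]2[c:1]3[cH:7]cc(cc3[nH][n:5]2)F)[c:8](c1)[NH:6]C(=O)/C=C/CN(C)C`, compound P, and `C(C)N(c1c2n[n:14][n:17](-[c:12]3[c:15](cc(c[cH:16]3)C(C)C)S(C)(=O)=O)[c:11]2[n:10]c(c1)C)CCCC`, compound Q. In each the step is a turn around the bond between two aromatic rings, by way of the flat form. Both sets of numbers in these notes come from a single source, and I keep that in view while reading them. Both geometries and energies rest on a neural network potential, OrbMol v2.

First, what is alike at the moving part. Each axis has a benzene ring at one end and a fused pair of rings at the other, and in each case the fused pair attaches through its nitrogen-containing azole ring. Now what differs. In compound P the axis joins two carbons, and the attached ring is the pyrazole ring of an indazole. In compound Q the axis joins a ring nitrogen, N17, to a carbon, C12, and the attached ring is the triazole ring of a triazolopyridine.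

Next, the neighbours, taking compound P first. Around C4-C3 of compound P, C1 belongs to a fused ring, N5 is bare, C8 bears a nitrogen substituent and C2 bears a hydrogen. That nitrogen substituent is an amide nitrogen carrying one hydrogen, H6. Which atoms have to slide by each other on the way through? Going through the plane brings C8 of compound P past N5 and C2 past C1. Compound Q gets the same treatment. Next to the axis of compound Q, C11 belongs to a fused ring, N14 is bare, C15 bears a sulfonyl group and C16 bears a hydrogen. The sulfonyl group is a methyl sulfone, and the pyridine nitrogen N10 hangs on C11. Again, who passes whom? Going through the plane brings C11 of compound Q past C16 and N14 past C15.

Before any energy, a question to hold on to: which axis looks harder to carry through the plane, the one beside an amide nitrogen or the one beside a sulfone?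

Now the numbers, with the convention stated once. The measure is gas-phase electronic energy, from the starting form. The first step passes over a saddle point 2.6 kcal/mol above the start for compound P. Each barrier comes from one starting conformer only. The geometry comes next, beginning with the overall turn. The twist of one ring against the other of compound P goes from about 40° in the first minimum to 0° at the saddle point and to about 40° in the second minimum. At the transition state the torsion C8-C4-C3-C1 of compound P comes to 180°. Then come the two contacts on the two edges of the axis. Where C8 of compound P passes N5, the nearest approach is H6···N5 at 1.82 Å. Where C2 of compound P passes C1, the nearest approach is H2···H7 at 1.81 Å. After the contacts I check the frame around the axis. The angle C4-C3-N5 of compound P goes from 123° in the first minimum to 121° in the transition state and to 123° in the second minimum. C4-C3 of compound P reads 1.48 Å in the transition state, against 1.47 Å in the first minimum and 1.47 Å in the second minimum. End minus start of compound P is 0.0 kcal/mol, too little to call one the lower. A note on where those energies point back to. The potential was built to copy ωB97M-V with def2-TZVPD.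

The second step goes through a saddle point 8.0 kcal/mol above the start for compound Q. The angle between the two ring planes of compound Q is about 70° in the first minimum, 11° at the saddle point and about 65° in the second minimum. At the saddle point, where C11 of compound Q meets C16, N10···H16 is down to 2.14 Å. The end of compound Q lies at 0.1 kcal/mol against the start, which counts as level. One limit on both searches goes in the margin. A single transition state was found for each molecule, and others may exist. Back to the question from before the numbers. Compound P passes over a barrier 5.4 kcal/mol lower than that of compound Q. One last caution before I file this, given the amide tail with its dimethylamino end on one molecule and the butyl, ethyl and isopropyl groups on the other. These molecules differ in more than the groups beside the axis.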